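`[CH:5]#[N+:6][S-:9].C[C:8](c1cccnc1)=[CH2:3]>>C[C@:8]1(c2cccnc2)[CH:5]=[N:6][S:9][CH2:3]1`

`FC(F)(F)[C:5]#[N+:6][S-:9].C[C:8](c1cccnc1)=[CH2:3]>>C[C@:8]1(c2cccnc2)[C:5](C(F)(F)F)=[N:6][S:9][CH2:3]1`

The two reactions shown share their class: either one, taken from left to right as drawn, is a 1,3-dipolar cycloaddition of a nitrile sulfide to an alkene.

Same in both: the alkene partner on the left-hand side, `[CH2:3]=[C:8](C)c1cccnc1`, with C8 bearing a methyl group and a pyridine ring, and C3 a bare methylene end. Its double bond runs between C8 and C3. The other partner is the nitrile sulfide, a three-atom chain of C5, N6 and S9, with a triple bond from C5 to N6, a formal plus on N6 and a formal minus on S9. In the hydrogen member, `[CH:5]#[N+:6][S-:9]`, C5 carries hydrogen; in the trifluoromethyl member, `FC(F)(F)C#[N+][S-]`, it carries the trifluoromethyl group. That group is the one change between the members.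

The right-hand side of each reaction is a single neutral molecule with a five-membered ring holding one nitrogen and one sulfur: `C[C@:8]1(c2cccnc2)[CH:5]=[N:6][S:9][CH2:3]1` for the hydrogen member, `C[C@@:8]1(c2cccnc2)[CH2:3][S:9][N:6]=[C:5]1C(F)(F)F` for the trifluoromethyl member. Going round the ring: C8, C5, N6, S9, C3, back to C8. Two bonds are new on the right, C5-C8 and S9-C3. C8-C3 drops to a single bond. C5-N6 is drawn triple on the left and double on the right. Nothing between the labelled atoms is gone. C5 is one of the atoms whose bonds change, so the varied group sits directly on such an atom on each side: on the end of the chain at left, and on the ring carbon between C8 and N6 at right.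

A reaction energy is, for both members, the difference between the separate, relaxed molecules of the two sides, left-hand side subtracted from right-hand side; reaction energies are ranked with their signs, the more negative being the lower, and not ranked at 1.0 kcal/mol or less apart; gas phase and electronic energy are common to the four reaction energies; the structures of reactants and products were optimised once, at B3LYP-D3(BJ)/def2-SVP, and both levels use them.

The hydrogen member's reaction energy at M06-2X/def2-TZVP amounts to -44.7 kcal/mol, the trifluoromethyl member's to -53.4 kcal/mol; the two differ by 8.7 kcal/mol, with the trifluoromethyl member the lower.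

The hydrogen member has a reaction energy of -50.2 kcal/mol at ωB97M-V/def2-TZVP, the trifluoromethyl member one of -59.2 kcal/mol, so that the trifluoromethyl member lies 9.0 kcal/mol lower.

On paper, the trifluoromethyl member's reaction forwards and the hydrogen member's backwards add up to an exchange, whose energy is the trifluoromethyl member's reaction energy less the hydrogen member's.

Putting ωB97M-V/def2-TZVP in place of M06-2X/def2-TZVP shifts the hydrogen member's reaction energy by -5.5 kcal/mol and the trifluoromethyl member's by -5.8 kcal/mol: the difference goes from -8.7 kcal/mol to -9.0 kcal/mol, a change of 0.3 kcal/mol.

Within the class (1,131 counted pairs from 621 reactions), a reaction energy shifts by 6.0 kcal/mol in the median, a difference by 0.4 kcal/mol (sizes only); eight in ten differences change by 0.8 kcal/mol at most; ranking is possible at M06-2X/def2-TZVP for 890 pairs: at ωB97M-V/def2-TZVP the ranking comes out the same in 823, opposite in none, too close to call in 67; that count includes this pair.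

For one more pair from the class, estimate the difference at ωB97M-V/def2-TZVP by the one at M06-2X/def2-TZVP; eight times out of ten the two lie within 0.8 kcal/mol; of the 890 ranked pairs the ranking survives in 823; for a single reaction energy the median shift is 6.0 kcal/mol, two times the difference's 0.4 kcal/mol or more; agreement between the two settings is counted; the accuracy of either level is a separate matter.

This pair: a change of 0.3 kcal/mol in the difference, within the 0.8 kcal/mol that covers eight pairs in ten; the trifluoromethyl member stays the lower member, at M06-2X/def2-TZVP and at ωB97M-V/def2-TZVP.

How often such an estimate holds was counted on some computed cases of the class; for further cases it may hold less often.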